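Look with me at what sits around the reacting atoms, starting from the reactant, `OCCC1C[O:7][CH2:6]1`. You have an oxetane: a four-membered ring of three carbons and one oxygen. C6 is a ring methylene, and it carries H6a and H6b. Its neighbours in the ring are O7 and the carbon that bears the side chain. O7 has two ring bonds and nothing else: one goes to C6, the other to the second ring methylene. The side chain is two methylene groups ending in a hydroxyl group. It is attached to the ring carbon opposite O7, and that carbon is bonded directly to C6. Now take the whole reaction as drawn: `OCCC1C[O:7][CH2:6]1>>[H][H].OCC[C@@H]1C[O+:7]=[C-:6]1`. The steps of its class are taken from two public data sets and computed anew: those in which the same pattern of bonds between the same elements forms, breaks and changes in order.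

So what happens at these atoms? Both hydrogens come off the same carbon. The C6-H6a bond breaks, the C6-H6b bond breaks, and the H6a-H6b bond forms, so the two hydrogens depart as a molecule of dihydrogen, `[H][H]`. The C6-O7 bond rises to a double bond. What is new in the organic product, `OCC[C@H]1[C-:6]=[O+:7]C1`? C6 now bears no hydrogen and carries a formal negative charge, while O7 carries a formal positive charge. The four-membered ring stays closed, and the hydroxyl-bearing chain is drawn as it was. And the saddle point, which atoms make up its ring? H6a, H6b and C6 form a ring of three atoms, and O7 stands outside it, with the C6-O7 bond outside that ring.

Barriers from the minimum at the reactant end of the path, in electronic energy, in the gas phase, on geometries optimised at B3LYP-D3(BJ)/def2-SVP. This step's barrier is 86.4 kcal/mol at B3LYP/def2-SVP and 85.6 kcal/mol at B3LYP-D3(BJ)/def2-SVP: it moves by -0.8 kcal/mol. That move has a median of -0.7 kcal/mol in its class (75 steps computed alike) and runs from -0.9 kcal/mol to -0.5 kcal/mol in eight of ten: this step lies inside that span. In eight of ten or more of these steps the class's median, added to the barrier at B3LYP/def2-SVP, gave the barrier at B3LYP-D3(BJ)/def2-SVP to within 0.2 kcal/mol: on a next step of the class computed alike allow for that much. This step's own sum, 85.7 kcal/mol, misses its barrier at B3LYP-D3(BJ)/def2-SVP by 0.1 kcal/mol: within the allowance; taken as it is, the barrier at B3LYP/def2-SVP misses that at B3LYP-D3(BJ)/def2-SVP by 0.8 kcal/mol; this step is itself among the 75 steps counted.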